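Student: Which bonds have to be made and which broken on the way across `O=[S@@:6]1[O:9][CH2:8][CH:2]=[CH:5][C@H:1]1C1CCC1>>O=[S:6]=[O:9].C1CC(/[CH:1]=[CH:5]\[CH:2]=[CH2:8])C1`?

Tutor: The bonds to break are C1-S6 and C8-O9, and no two atoms that stand apart on the left are joined on the right. The step drawn here, read from left to right, is a retro-hetero-Diels-Alder loss of sulfur dioxide from a sultine to a diene. On the left stands one molecule, with a six-membered ring of S6, O9, C8, C2, C5 and C1. S6 is bonded to C1 and to O9 in the ring, and it carries a second oxygen by a double bond outside the ring. O9 is joined to C8, a methylene carbon. C8 is bonded to C2, C2 is doubly bonded to C5, and C5 is bonded to C1. C1 bears one hydrogen and a cyclobutyl ring, and the drawing gives C1 and S6 each a defined configuration. On the right stand two molecules. One is sulfur dioxide, in which S6 holds O9 and the other oxygen, each by a double bond. The other is an open-chain diene, a row of C8, C2, C5 and C1 with the cyclobutyl ring at C1. C1-C5 rises to a double bond, C2-C8 rises to a double bond, and O9-S6 rises to a double bond, while C5-C2 drops to a single bond. The C1-C5 double bond is drawn with the cyclobutyl ring and C2 on the same side.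

One set of geometries, optimised at B3LYP-D3(BJ)/def2-SVP, serves both levels; by reaction energy is meant the difference between the separate, relaxed molecules of the two sides; all energies are electronic energies in the gas phase. The reaction energy of this step is 15.9 kcal/mol at B3LYP-D3(BJ)/def2-SVP, 9.8 kcal/mol at ωB97M-V/def2-TZVP; the shift is -6.1 kcal/mol. Within the class, over 326 counted steps, the median shift is -5.8 kcal/mol and eight of ten fall between -6.9 kcal/mol and -4.1 kcal/mol; among those counted, this step lies inside that span. On a further step of the class, the reaction energy at ωB97M-V/def2-TZVP is estimated as the one at B3LYP-D3(BJ)/def2-SVP less 5.8 kcal/mol; 1.7 kcal/mol is the margin, that span's farthest reach from its median; it is the shift's spread that the margin measures: how near either level comes to the true value is another matter. For this step the rule yields 15.9 kcal/mol less 5.8 kcal/mol, that is 10.1 kcal/mol; the calculation at ωB97M-V/def2-TZVP has 9.8 kcal/mol; the difference, 0.3 kcal/mol, is inside the margin.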